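I start from the drawing: `c1(sc(cc1)C(=O)N1N=C(c2cnccc2)C[C@@H]1c1[c:9]([cH:4][c:6](F)cc1)O)-c1ncccc1.F[C:1](F)F>>c1c(nccc1)-c1sc(C(=O)N2N=C(c3cnccc3)C[C@@H]2C2C=C[C:6]([C@@H:4]([C:9]=2O)[C:1](F)(F)F)F)cc1`. The forecaster thought of a very reactive radical meeting a ring carbon. The forecaster reasoned that such a radical should add to even plain benzene rings with little activation. It argued that a strong carbon-carbon bond would be gained at the cost of only part of the ring's stabilisation. The forecaster concluded that the step should be clearly exothermic. It reasoned that the transition state should then come early. The forecaster thought that the hydroxyl group on C9 would donate electron density to C4. It reasoned that an electrophilic radical would seek just that position. The forecaster expected the lone pairs on oxygen and fluorine to stabilise the spin on C9 and C6. It assumed that the large acylated pyrazoline substituent would add some dispersion attraction on approach. The forecaster inferred a figure for the barrier from these points. It inferred a length for the forming C4-C1 bond from the early transition state.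

The step is an addition of a small carbon radical to a carbon of a six-membered aromatic ring.

Now I read the drawing myself. C4 carries a hydrogen in the reactant. It stands between C9 and C6. C9 bears the hydroxyl group, and C6 bears the fluorine. In the product, C4 also holds the trifluoromethyl group.

I take the new bond. The calculation finds C4-C1 measuring 2.18 Å at the transition state, and the forecast of 2.35 Å for C4-C1 proved 0.17 Å too long. Beside that I set C4-C1 at 1.54 Å at the product end.

Now the ring bonds at C4. I write down each one in turn and commit to the numbers. For the bond to the fluorine-bearing carbon, I get C6-C4 at 1.38 Å in the path's first minimum, C6-C4 at 1.41 Å at the transition state and C6-C4 at 1.49 Å at the product end of the path. For the bond to the hydroxyl-bearing carbon, I get C4-C9 at 1.39 Å at the reactant end, C4-C9 at 1.41 Å in the transition structure and C4-C9 at 1.51 Å at the path's product end.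

Energies come next. First, the convention: barriers start from the isolated molecules, as gas-phase electronic energy. The source of both geometries and energies is a neural network potential named OrbMol v2.

I begin with the overall balance of the step. Here I have a reaction energy that comes to -21.2 kcal/mol between the isolated, relaxed molecules of both sides. One question remains: how high is the step? The calculation yields a barrier that comes to 3.8 kcal/mol. The blind forecast of 2.0 kcal/mol for the barrier lay 1.8 kcal/mol too low. The barrier comes from one initial conformer. The potential was built to copy ωB97M-V/def2-TZVPD. To agree with DFT on steps of this kind, the energy of the separated reactants was raised by four tenths of a kcal/mol.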